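In `O=C(C(F)(F)F)[c:7]1nc[cH:1][n:2][n:6]1.COC(=O)CC[C:8]#[CH:4]>>COC(=O)CC[c:8]1[cH:1]cn[c:7](C(=O)C(F)(F)F)[cH:4]1.[N:2]#[N:6]`, a trifluoroacetyl group sits on C7 of the six-membered triazine ring and a hydrogen sits on C1, while the alkyne carries a two-carbon chain ending in a methyl ester on C8 and a hydrogen on C4. The step drawn here, read from left to right, is a Diels-Alder reaction of a triazine or pyridazine with an alkyne in which dinitrogen leaves in the same kinetic step. From the saddle point the path followed at this level leads down to the aromatic ring and dinitrogen and passes the bicyclic adduct's geometry without stopping at a minimum. The ring of `O=C([c:7]1nc[cH:1][n:2][n:6]1)C(F)(F)F` holds three nitrogen and three carbon atoms. C7 lies between N6 and an unlabelled ring nitrogen, and C1 lies between N2 and an unlabelled ring carbon that bears hydrogen. N2 and N6 are neighbours, so C7 and C1 stand opposite each other across the ring, and these two carbons are the reacting ring atoms. The partner `[CH:4]#[C:8]CCC(=O)OC` is a terminal alkyne, and the two carbons of its C4-C8 triple bond are the atoms that join the ring. C7-C4 forms, linking the terminal carbon to the carbon that bears the trifluoroacetyl group. C1-C8 forms, linking the chain-bearing carbon to the carbon that bears hydrogen. C7-N6 breaks and N2-C1 breaks, and N2 and N6, still joined to each other, leave as `N#N`. The new ring is the pyridine of `COC(=O)CC[c:8]1[cH:1]cn[c:7](C(=O)C(F)(F)F)[cH:4]1`, with one nitrogen among its six atoms: C4 keeps its hydrogen and stands between C7 and C8, and C8 bears the ester chain and stands next to C1. Barriers from the separated molecules, in electronic energy, in the gas phase, on geometries optimised at B3LYP-D3(BJ)/def2-SVP. At M06-2X/def2-TZVP this step's barrier is 21.1 kcal/mol, at ωB97M-V/def2-TZVP 19.7 kcal/mol: a move by -1.4 kcal/mol. In its class the 296 steps computed alike have a median move of -0.5 kcal/mol; the middle eight tenths reach from -1.0 kcal/mol to -0.1 kcal/mol: this step lies under the lower end of that span. The class's median move, -0.5 kcal/mol, is slight, and the allowance is what counts; the barrier at ωB97M-V/def2-TZVP of a next step computed alike is estimated by its barrier at M06-2X/def2-TZVP with the class's median added, give or take 0.5 kcal/mol: for eight of ten or more of the counted steps the allowance was enough. If nothing is added, this step's barrier at M06-2X/def2-TZVP is 1.4 kcal/mol off the one at ωB97M-V/def2-TZVP; adding the median gives 20.6 kcal/mol and leaves 0.9 kcal/mol: outside the allowance. This step does not belong to the 296 steps counted.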